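`[H]/N=[C:3](/N)[CH2:6][CH2:5][NH2:2]`

Both reactions cut the same chain in the same way. In each, C3 carries an imine nitrogen and a two-carbon chain, C6 and C5, that ends in the amine nitrogen N2. C3-N2 forms, C6-C3 breaks and C5-N2 breaks, and C6 and C5 leave as ethene, `[CH2:6]=[CH2:5]`. The reacting atoms C3, C6, C5 and N2 form a ring of four atoms at the transition state.

What is changed is the remaining group on C3. In `[H]/N=C(/N)CCN` it is an amino group, in `[H]/N=C(\CCN)C(=C)C` an isopropenyl group. It sits directly on an atom that gives up one bond and takes on another. The amino member reacts as `[H]/N=[C:3](/N)[CH2:6][CH2:5][NH2:2]>>[CH2:6]=[CH2:5].N=[C:3](N)[NH2:2]`, and the isopropenyl member ends at ethene and `[H]/N=C(\N)C(=C)C`.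

How high is the barrier in each case, and what does the exchange do to it? Throughout, energies are given in electronic energy at ωB97M-V/def2-TZVP//B3LYP-D3(BJ)/def2-SVP in the gas phase, unless something else is named, and a barrier is counted from the minimum at the reactant end of the path. According to the calculation, going from the amino member to the isopropenyl member lowers the barrier in electronic energy above the minimum at the reactant end of the path at ωB97M-V/def2-TZVP//B3LYP-D3(BJ)/def2-SVP in the gas phase by 3.1 kcal/mol, from 78.8 kcal/mol to 75.7 kcal/mol.

What happens to the two bonds at C3, the atom that bears the group? The bond it gives up is C6-C3. In the optimised saddle points, C6-C3 at the transition state of the amino member, 2.31 Å, is longer than that bond at the transition state of the isopropenyl member, 2.23 Å. The bond it takes on is C3-N2, and this one belongs to a set of quantities: the two members are about the same in the C3-N2 distance, the mean share of their change in bond order that the three forming and breaking bonds have made and the synchronicity, all at the transition state.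

What of the bond one atom further from the group, C5-N2? Here the computed structures show that C5-N2 at the transition state of the amino member, 1.67 Å, is shorter than that bond at the transition state of the isopropenyl member, 1.72 Å.

How far has each bond come within its own member? For this, by bond order is meant the Wiberg bond order in the IAO basis, at B3LYP-D3(BJ)/def2-SVP. In the amino member, C3-N2 is further along than C5-N2 at the transition state of the amino member, and C6-C3 is further along than C5-N2 at the transition state of the amino member. Turning to the other member, at the transition state of the isopropenyl member, C5-N2 is less advanced than C3-N2, and at the transition state of the isopropenyl member, C5-N2 is less advanced than C6-C3.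

Where along the path does the saddle point stand? By the calculation's measure, the transition state is central in both members.

Where does the step end? At the product side, the reaction energy in electronic energy between the minima at the two ends of the path at ωB97M-V/def2-TZVP//B3LYP-D3(BJ)/def2-SVP in the gas phase for the isopropenyl member, 9.7 kcal/mol, is lower than that for the amino member, 11.9 kcal/mol.

And the C6-C3 distance at the transition state beside the barrier?

In this pair the lower barrier in electronic energy above the minimum at the reactant end of the path at ωB97M-V/def2-TZVP//B3LYP-D3(BJ)/def2-SVP in the gas phase goes with the shorter C6-C3 distance at the transition state.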